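`CS/[CH:3]=[CH:4]/C.C[C:5](=[O:7])[O:9][OH:2]`

I start with the bonds. C3-O2 forms and C4-O2 forms. H2-O7 forms as well. O2-H2 breaks and O2-O9 breaks. Those are the five lines I have to redraw.

Now the molecules. The alkene is `CS/[CH:3]=[CH:4]/C`. C3 carries the methylthio group, C4 carries a methyl group. The peracid is `C[C:5](=[O:7])[O:9][OH:2]`. In it O2 is the end oxygen; it holds H2 and is tied to O9, and O9 is tied to C5. O7 is the carbonyl oxygen on C5.

I hand O2 over to the alkene. O2 ends up bonded to both C3 and C4, so a three-membered ring closes, and I get `CS[C@@H:3]1[C@@H:4](C)[O:2]1`. C4-C3 drops to a single bond. The other fragment keeps C5, O7 and O9. The former H2 now rests on O7. C5-O7 drops to a single bond. O9-C5 rises to a double bond. That fragment is acetic acid, `C[C:5]([OH:7])=[O:9]`. The whole step is `CS/[CH:3]=[CH:4]/C.C[C:5](=[O:7])[O:9][OH:2]>>CS[C@@H:3]1[C@@H:4](C)[O:2]1.C[C:5]([OH:7])=[O:9]`.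

The book-keeping is done. I have one saddle point to think about, and separated minima on both sides of it. All these structures were optimised at B3LYP-D3(BJ)/def2-SVP in the gas phase. Every other level is a single point on those same structures.

What is open? How high is the barrier at the level of the geometries? What do the other three levels give for it? How does the reaction energy come out at each?

I fix the convention before any energy: barriers are counted from the separated molecules; unless something else is named they are given in electronic energy, in the gas phase, at B3LYP-D3(BJ)/def2-SVP.

I take the level of the geometries itself. The saddle point stands at a barrier of 7.3 kcal/mol in electronic energy above the separated molecules at B3LYP-D3(BJ)/def2-SVP in the gas phase. For the products I find a reaction energy in electronic energy between the separate, relaxed molecules of the two sides at B3LYP-D3(BJ)/def2-SVP in the gas phase that comes to -47.2 kcal/mol.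

Next I turn to B3LYP/6-31G(d). Here I get a barrier of 11.3 kcal/mol in electronic energy above the separated molecules at B3LYP/6-31G(d)//B3LYP-D3(BJ)/def2-SVP in the gas phase. As for the shift, in electronic energy in the gas phase, the change from B3LYP-D3(BJ)/def2-SVP to B3LYP/6-31G(d)//B3LYP-D3(BJ)/def2-SVP raises the barrier, counted from the separated molecules, by 4.0 kcal/mol. The two sides are separated by a reaction energy in electronic energy between the separate, relaxed molecules of the two sides at B3LYP/6-31G(d)//B3LYP-D3(BJ)/def2-SVP in the gas phase that comes to -46.8 kcal/mol.

Then comes PBE0-D3(BJ)/def2-TZVP. The single points yield a barrier of 13.1 kcal/mol in electronic energy above the separated molecules at PBE0-D3(BJ)/def2-TZVP//B3LYP-D3(BJ)/def2-SVP in the gas phase. Against the starting level, in electronic energy in the gas phase, the change from B3LYP-D3(BJ)/def2-SVP to PBE0-D3(BJ)/def2-TZVP//B3LYP-D3(BJ)/def2-SVP raises the barrier, counted from the separated molecules, by 5.9 kcal/mol. The products come with a reaction energy in electronic energy between the separate, relaxed molecules of the two sides at PBE0-D3(BJ)/def2-TZVP//B3LYP-D3(BJ)/def2-SVP in the gas phase that comes to -49.8 kcal/mol.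

One level is left. On the product side it has a reaction energy in electronic energy between the separate, relaxed molecules of the two sides at ωB97X-D/6-311+G(d,p)//B3LYP-D3(BJ)/def2-SVP in the gas phase that comes to -52.6 kcal/mol. For the saddle point it has a barrier of 16.8 kcal/mol in electronic energy above the separated molecules at ωB97X-D/6-311+G(d,p)//B3LYP-D3(BJ)/def2-SVP in the gas phase. Set beside the level of the geometries, in electronic energy in the gas phase, the change from B3LYP-D3(BJ)/def2-SVP to ωB97X-D/6-311+G(d,p)//B3LYP-D3(BJ)/def2-SVP raises the barrier, counted from the separated molecules, by 9.5 kcal/mol.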